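`COC(=O)[C:2](=[CH2:8])[C:9](C(=O)OC)=[N+:4]=[N-:5]`

The one bond that has to be made is C8-N5, and none has to be broken outright: `COC(=O)[C:2](=[CH2:8])[C:9](C(=O)OC)=[N+:4]=[N-:5]>>COC(=O)[C:2]1=[C:9](C(=O)OC)[N:4]=[N:5][CH2:8]1`. As drawn, from left to right, this step is a 1,5-electrocyclisation of a vinyldiazo compound to a 3H-pyrazole. The reactant is an open chain of five atoms, C8, C2, C9, N4 and N5 in that sequence. C8 is a terminal methylene carbon, drawn with a double bond to C2. C2 carries a methyl ester group and is joined by a single bond to C9, which carries a second methyl ester group. C9 is the carbon of the diazo group, with a double bond to N4; N4 bears a formal positive charge and the end atom N5 a formal negative charge. The new bond joins the methylene carbon C8 to the terminal nitrogen N5. C8-C2 drops to a single bond, and C2-C9 rises to a double bond. The link from C9 to N4, drawn double in the reactant, is single in the product, and the formal charges are gone. The product is a five-membered ring with C8 as its methylene member. All barriers rest on electronic energies from B3LYP-D3(BJ)/def2-SVP; a barrier is counted from the reactant at its lowest located minimum; a solvent model enters by single points alone, on the geometries optimised in the gas phase. From a conductor-like polarizable continuum model of acetonitrile to the SMD (solvation model based on density) continuum model of acetonitrile this step's barrier goes from 29.9 kcal/mol to 29.1 kcal/mol; that makes a shift of -0.8 kcal/mol. In the class as counted, 97 steps, the same change of model shifts the barrier by -0.6 kcal/mol in the median, and by -0.7 kcal/mol to -0.3 kcal/mol in eight of ten; this step is one of the counted; it lies below that span. Where a further step of this class comes in, to get the barrier in the SMD model of acetonitrile, take 0.6 kcal/mol off the one in the conductor-like model of acetonitrile, the margin being 0.3 kcal/mol, the span's greatest distance from the median; the margin tells how well the one model's barrier can stand in for the other's, nothing on either model's accuracy. With this step's own numbers the rule reads 29.9 kcal/mol less 0.6 kcal/mol, or 29.3 kcal/mol; computed in the SMD model of acetonitrile, the barrier is 29.1 kcal/mol, so that 0.2 kcal/mol lies between the two, inside the margin; with nothing taken off the gap would be 0.8 kcal/mol; a step past the span's end nearer the median may still be inside the margin, which goes by the longer side.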